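I take two members to begin with, the fluoro one and the formyl one. The fluoro member is drawn as `F[C:6]([CH:9]=[CH2:2])=[CH2:5].Fc1cccc(C[CH:3]=[O:7])c1>>Fc1cccc(C[C@@H:3]2[CH2:2][CH:9]=[C:6](F)[CH2:5][O:7]2)c1`. The formyl member is drawn as `O=C[C:6]([CH:9]=[CH2:2])=[CH2:5].Fc1cccc(C[CH:3]=[O:7])c1>>O=C[C:6]1=[CH:9][CH2:2][C@H:3](Cc2cccc(F)c2)[O:7][CH2:5]1`. What separates these two drawings? The group on C6. The fluoro member carries a single fluorine atom there. The formyl member carries a carbon with a doubly bonded oxygen there.

The aldehyde partner is one molecule in every member: `[O:7]=[CH:3]Cc1cccc(F)c1`. Its C3 carries O7 by a double bond, and a methylene links C3 to the benzene ring with its fluorine. The diene partner is what changes. The other four dienes are `C=CC(=C)C(F)(F)F` for the trifluoromethyl member, `C=CC(=C)C` for the methyl member, `C=CC(=C)Br` for the bromo member and `C=CC(=C)Cl` for the chloro member.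

Now I walk the atoms. In each diene, C2 and C5 are the two methylene ends. C2 is bonded to C9, C5 is bonded to C6, and C9 and C6 are bonded to each other. Two bonds form: C2-C3 and C5-O7. C3-O7 drops to a single bond. C2-C9 drops to a single bond. C6-C5 drops to a single bond. C9-C6 rises to a double bond. The product holds a ring of six atoms: C2, C3, O7, C5, C6 and C9. The reacting atoms form a ring of six at each transition state as well.

Where does the varied group sit? It is attached directly to C6, itself a reacting atom. C6 is bonded to C5, the atom that takes O7. C9 stands between C6 and C2, and C2 is the atom that takes C3.

I sort the members by the atom bonded to C6. Carbon stands there in the methyl, trifluoromethyl and formyl members. A halogen stands there in the fluoro, chloro and bromo members. Among the carbon groups, the formyl group alone has a double bond of its own.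

Energies now. Unless something else is named, an energy here is an electronic energy at ωB97M-V/def2-TZVP on geometries from B3LYP-D3(BJ)/def2-SVP in the gas phase and a barrier is counted from the separated molecules. Each member's transition state is the exo one; the endo paths are not compared here. How wide is the spread of the barriers across these six? The calculation finds a range of 7.3 kcal/mol between the lowest and the highest value of the barrier in electronic energy above the separated molecules at ωB97M-V/def2-TZVP//B3LYP-D3(BJ)/def2-SVP in the gas phase in the series. Which member stands where, I leave open for the moment.

I take one quantity at a time. What is the reaction energy of each member? In rising order of the reaction energy in electronic energy between the separate, relaxed molecules of the two sides at ωB97M-V/def2-TZVP//B3LYP-D3(BJ)/def2-SVP in the gas phase: the formyl member, -32.4 kcal/mol; the trifluoromethyl member, -30.9 kcal/mol; the bromo member, -29.4 kcal/mol, and the chloro member, -29.0 kcal/mol, and the methyl member, -28.9 kcal/mol, about the same; the fluoro member, -27.0 kcal/mol. Can a line connect this quantity with the barriers? Across the series the barrier in electronic energy above the separated molecules at ωB97M-V/def2-TZVP//B3LYP-D3(BJ)/def2-SVP in the gas phase goes up as the reaction energy in electronic energy between the separate, relaxed molecules of the two sides at ωB97M-V/def2-TZVP//B3LYP-D3(BJ)/def2-SVP in the gas phase goes up. For the line itself, a line through the 6 members gives the barrier in electronic energy above the separated molecules at ωB97M-V/def2-TZVP//B3LYP-D3(BJ)/def2-SVP in the gas phase a slope of 1.4 kcal/mol per kcal/mol against the reaction energy in electronic energy between the separate, relaxed molecules of the two sides at ωB97M-V/def2-TZVP//B3LYP-D3(BJ)/def2-SVP in the gas phase, with r squared 0.97 and a scatter of 0.4 kcal/mol. A line needs a test, and I take the formyl member out of it. A line against the reaction energy in electronic energy between the separate, relaxed molecules of the two sides at ωB97M-V/def2-TZVP//B3LYP-D3(BJ)/def2-SVP in the gas phase that was fitted without the formyl member puts the barrier in electronic energy above the separated molecules at ωB97M-V/def2-TZVP//B3LYP-D3(BJ)/def2-SVP in the gas phase of that member at 21.7 kcal/mol, which came out 0.8 kcal/mol too high.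

Now I set down all six barriers. In rising order of the barrier in electronic energy above the separated molecules at ωB97M-V/def2-TZVP//B3LYP-D3(BJ)/def2-SVP in the gas phase: the formyl member, 20.9 kcal/mol; the trifluoromethyl member, 23.1 kcal/mol; the bromo member, 26.0 kcal/mol, and the methyl member, 26.3 kcal/mol, and the chloro member, 26.4 kcal/mol, about the same; the fluoro member, 28.2 kcal/mol.

Does the reaction energy go along with the barrier here?

Among the six members, in every pair that differs in both, the lower barrier in electronic energy above the separated molecules at ωB97M-V/def2-TZVP//B3LYP-D3(BJ)/def2-SVP in the gas phase goes with the lower reaction energy between the separate, relaxed molecules of the two sides.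

I turn to the new bond between C5 and O7. The optimised structures show a C5-O7 distance of 1.99 Å at the transition state of the trifluoromethyl member, a C5-O7 distance of 2.06 Å at the transition state of the methyl member and a C5-O7 distance of 2.05 Å at the transition state of the fluoro member. Then come a C5-O7 distance of 2.02 Å at the transition state of the bromo member, a C5-O7 distance of 2.02 Å at the transition state of the chloro member and a C5-O7 distance of 1.97 Å at the transition state of the formyl member.

And the C5-O7 distance at the transition state, does it go with the barrier?

Among the six members, in every pair that differs in both, the lower barrier in electronic energy above the separated molecules at ωB97M-V/def2-TZVP//B3LYP-D3(BJ)/def2-SVP in the gas phase goes with the shorter C5-O7 distance at the transition state; in six further pairs the barrier differs though that distance does not.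

Charges come next, and I fix their meaning: charges are IAO charges and bond orders are Wiberg bond orders in the IAO basis, at B3LYP-D3(BJ)/def2-SVP. I stay on C5, the methylene end that meets O7. I read C5 with a charge of -0.11 e at the transition state of the trifluoromethyl member, C5 with a charge of -0.13 e at the transition state of the methyl member and C5 with a charge of -0.17 e at the transition state of the fluoro member. Beside these I put C5 with a charge of -0.13 e at the transition state of the bromo member, C5 with a charge of -0.13 e at the transition state of the chloro member and C5 with a charge of -0.10 e at the transition state of the formyl member.

Does the charge on C5 at the transition state go along with the barrier?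

Among the six members, in every pair that differs in both, the lower barrier in electronic energy above the separated molecules at ωB97M-V/def2-TZVP//B3LYP-D3(BJ)/def2-SVP in the gas phase goes with the less negative charge on C5 at the transition state; in four further pairs the barrier differs though that charge does not.

Where on the path do the saddle points stand? The transition state is central in all six members. One member's own facts remain, those of the formyl member. How do its two new bonds stand against each other? At the transition state of the formyl member, C2-C3 and C5-O7 are about equally far along, with a synchronicity of 0.97 at the transition state of the formyl member.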